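Bonds to account for in `C[Si](C)(C)c1cc[c:8]([C:9](=O)[N:4]=[N+:6]=[N-:3])cc1>>C[Si](C)(C)c1cc[c:8]([N:4]=[C:9]=O)cc1.[N:6]#[N:3]`: C8-N4 forms, C8-C9 breaks and N4-N6 breaks.

Start with the left side, `C[Si](C)(C)c1cc[c:8]([C:9](=O)[N:4]=[N+:6]=[N-:3])cc1`. It's a six-membered benzene ring with two groups on opposite ring carbons: a trimethylsilyl group on one, and the acyl azide on C8. C9 is the carbonyl carbon, bonded to C8, to N4 and to the oxygen. The azide chain runs N4, N6, N3, with a formal plus on N6 and a formal minus on N3.

Now the bookkeeping, atom by atom, left of the arrow against right of it. C8 stays in the ring, but its outside partner changes from C9 to N4, all in the same step that takes N4-N6 apart. N4 has two neighbours on each side: C9 and N6 on the left, C9 and C8 on the right. C9 has three neighbours on the left, namely C8, N4 and the oxygen, and two on the right, N4 and the oxygen. C9-N4 rises to a double bond, which gives the isocyanate `C[Si](C)(C)c1cc[c:8]([N:4]=[C:9]=O)cc1`, with C9 standing between N4 and the oxygen. The carbonyl double bond is drawn on both sides of the arrow. N6 has two neighbours on the left and one on the right. N6-N3 rises to a triple bond, and those two atoms leave as `N#N`. The formal charges are gone from the right side. The trimethylsilyl group and the ring bonds take no part in the drawn changes. One molecule goes in, two come out.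

Each number in a solvent rests on single points at the gas-phase geometries, in electronic energy at B3LYP-D3(BJ)/def2-SVP, and is set against the gas phase; the barrier is counted from the minimum at the reactant end of the path; up to 0.5 kcal/mol counts as about the same.

The calculation gives this step a barrier of 40.8 kcal/mol in the gas phase.

The conductor-like model lowers the barrier by 2.3 kcal/mol in acetonitrile and lowers it by 1.3 kcal/mol in toluene.

SMD lowers the barrier by 1.8 kcal/mol in acetonitrile and lowers it by 0.6 kcal/mol in toluene.

For toluene SMD leaves the barrier 0.7 kcal/mol above the conductor-like model's, the larger of the two gaps between the models.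

The charges are IAO charges.

The labelled atoms are the ring carbon C8, the carbonyl carbon C9 and the azide nitrogens N4, N6 and N3; at them C8-N4 forms, C8-C9 and N4-N6 break, C9-N4 rises to a double bond and N6-N3 rises to a triple bond.

The labelled atoms bear 0.39 e less charge, whatever its sign, at the transition state than at the reactant end of the path.

In every 100 steps computed alike whose labelled atoms bear over 0.10 e less charge, signs aside, at the transition state, acetonitrile in the conductor-like model lowers the barrier in 31, raises it in 34 and leaves it about the same in 35: this step belongs to the 31 with the lower barrier; in SMD acetonitrile lowers this step's barrier. B3LYP-D3(BJ)/def2-SVP puts this step's gas-phase barrier too high: on the same geometries ωB97M-V/def2-TZVP gives 31.8 kcal/mol.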